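The forecaster could see the structures, the bonds that change, the level and the medium; it could not see a single computed number. The step as drawn is `CCC[NH2+:7][BH3-:1].FC[CH:4]=[O:2]>>CCC[NH:7][BH2:1].FC[CH2:4][OH:2]`. As drawn, from left to right, this step is a transfer of two hydrogens from an amine borane to a carbonyl group. Partner A is `[BH3-:1][NH2+:7]CCC`, which bears B1, H7, N7 and H1, and partner B is `[O:2]=[CH:4]CF`, which bears O2 and C4.

Reading the labels, partner A carries H7 on N7 and H1 on B1, with a formal plus charge on nitrogen and a formal minus charge on boron. Partner B is a small aldehyde: C4 carries one hydrogen and a fluoromethyl group, and it is double-bonded to O2. Two bonds form, H7-O2 and H1-C4, and two break, H7-N7 and B1-H1. H7 and H1 both leave partner A, H7 for the oxygen and H1 for the carbon, and C4-O2 drops to a single bond. On the other side of the arrow stand the alcohol `OCCF` and `[BH2:1][NH:7]CCC`, which keeps the propyl group on N7, with B1 and N7 still joined.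

From these structures the forecaster reasoned that no separated ions would appear along the way. It reasoned that this would help keep the barrier down. The forecaster argued that the fluoromethyl group next to the carbonyl should make C4 readier to take up H1. It judged the passage of H1 to C4 to be the more demanding event, so a readier C4 should lower the barrier. The forecaster thought that the complex would already hold the two partners in position, and that this should help as well. The forecaster expected H1-C4 to be the more developed of the two new contacts at the transition state. H7 should still be bonded mostly to N7 there, with the H7-O2 distance the longer one. The transition state as a whole should be central.

On to the calculation. Here the level is ωB97M-V/def2-TZVP//B3LYP-D3(BJ)/def2-SVP in the gas phase, energies are told in enthalpy and a barrier is measured from the complex of the two partners, save where something else is named. By bond order is meant the Wiberg bond order in the IAO basis, by charge the IAO charge, at B3LYP-D3(BJ)/def2-SVP. Along the path the bonds change in one stage, and the saddle point carries a single imaginary frequency of 597i cm-1. The balance of the whole step is a -15.7 kcal/mol reaction energy at ωB97M-V/def2-TZVP//B3LYP-D3(BJ)/def2-SVP in the gas phase, in enthalpy, between the minima at the two ends of the path. The climb comes out as a 10.1 kcal/mol barrier at ωB97M-V/def2-TZVP//B3LYP-D3(BJ)/def2-SVP in the gas phase, in enthalpy, above the complex of the two partners. The blind forecast of 17.0 kcal/mol for the barrier in enthalpy above the complex of the two partners at ωB97M-V/def2-TZVP//B3LYP-D3(BJ)/def2-SVP in the gas phase came out 6.9 kcal/mol too high.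

Next comes the geometry of the two new contacts. On the oxygen side the optimised structure has an H7-O2 distance of 1.40 Å at the transition state, against an H7-O2 distance of 0.97 Å at the product end of the path. The blind forecast of 1.55 Å for H7-O2 at the transition state came out 0.15 Å too long. On the carbon side stands an H1-C4 distance of 1.38 Å, against an H1-C4 distance of 1.11 Å at the product end of the path. The blind forecast of 1.45 Å for H1-C4 at the transition state came out 0.07 Å too long, which counts as a hit.

The two bonds that must go start out in partner A with an H7-N7 distance of 1.03 Å at the reactant end of the path and a B1-H1 distance of 1.23 Å. In the optimised saddle point a chemist finds an H7-N7 distance of 1.13 Å at the transition state and a B1-H1 distance of 1.37 Å.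

Charges on the atoms can be followed between the same two points. The carbonyl oxygen shows -0.38 e on O2 at the reactant end of the path and then -0.56 e on O2 at the transition state. Boron shows -0.35 e on B1 at the reactant end of the path and then -0.16 e on B1 at the transition state. The hydrogen on boron shows -0.06 e on H1 at the reactant end of the path and then 0.05 e on H1 at the transition state.

What does it cost to bend the two partners into this shape? The electronic distortion energy of partner B at B3LYP-D3(BJ)/def2-SVP in the gas phase, 14.0 kcal/mol, is smaller than that of partner A, 17.5 kcal/mol. Set against that cost stands an electronic interaction energy of -35.5 kcal/mol between the two distorted partners at the transition state at B3LYP-D3(BJ)/def2-SVP in the gas phase. And the orbitals of the separate partners? The gap from the HOMO of partner B to the LUMO of partner A at B3LYP-D3(BJ)/def2-SVP, 7.9 eV, is larger than the gap from the HOMO of partner A to the LUMO of partner B at B3LYP-D3(BJ)/def2-SVP, 5.9 eV.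

In the motion across the saddle point, H1-C4 makes up 42% of the stretching of the four forming and breaking bonds in the imaginary mode, and H7-O2 makes up 29% of the stretching of the four forming and breaking bonds in the imaginary mode. For the bonds on partner A, H7-N7 makes up 13% of the stretching of the four forming and breaking bonds in the imaginary mode, and B1-H1 makes up 17% of the stretching of the four forming and breaking bonds in the imaginary mode.

The last question is how far each bond has come. Of the new contacts, H7-O2 has made 26% of its change in bond order at the transition state, and H1-C4 has made 45% of its change in bond order. Of the bonds on partner A, H7-N7 has made 25% of its change in bond order, and B1-H1 has made 48% of its change in bond order. The four forming and breaking bonds have made 36% of their change in bond order on average. The blind forecast that the transition state would be central does not hold: the transition state is early.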